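The groups at the reacting atoms can be read straight from the drawing: `C=N[NH:8]C.C[CH2:1][CH:7]=O>>C[CH3:1].C=N[N:8](C)[CH:7]=O`. A class here gathers steps in which the same bonds change; in this step a carbon-hydrogen bond forms, a carbon-nitrogen bond forms, a carbon-carbon bond breaks and a hydrogen-nitrogen bond breaks; its fellow members are steps that start from two molecules, from a public data set, recomputed here. The sorting looks at the changing bonds and at which of them share an atom, at nothing beyond in the molecules; the members hold up to 10 non-hydrogen atoms. One reactant, `C=N[NH:8]C`, is the methylhydrazone of formaldehyde. Its N8 carries H8 and a methyl group, and its third bond goes to a second nitrogen, which is double-bonded to a terminal methylene carbon. The other reactant, `C[CH2:1][CH:7]=O`, is propanal. Its aldehyde carbon C7 bears one hydrogen and a double-bonded oxygen and is joined to C1, a methylene carbon that also bears a methyl group. The reacting centres thus lie on a nitrogen with a methyl group and an imine nitrogen as neighbours, and on the carbon-carbon bond next to the aldehyde oxygen. Four bonds change between these atoms: N8-H8 breaks and C1-C7 breaks, while C1-H8 forms and C7-N8 forms. At the saddle point the reacting atoms make up a ring of four atoms. One product is ethane, `C[CH3:1]`, in which C1 now bears the former H8 in the position that C7 held. In the other product, `C=N[N:8](C)[CH:7]=O`, the new C7-N8 bond places a formyl group on N8 where H8 stood, and C7 now bears the nitrogen in the position that C1 held. Both barriers are electronic energies in the gas phase, counted from the separated molecules, on geometries from B3LYP-D3(BJ)/def2-SVP. Between B3LYP/def2-SVP and B3LYP-D3(BJ)/def2-SVP this step's barrier moves by -6.2 kcal/mol: from 69.5 kcal/mol to 63.3 kcal/mol. Eight of ten of the 90 steps of its class computed alike show a move between -7.7 kcal/mol and -4.5 kcal/mol, with a median of -6.2 kcal/mol: this step lies inside that span. The barrier at B3LYP-D3(BJ)/def2-SVP of a next step computed alike is estimated by its barrier at B3LYP/def2-SVP with the class's median added, give or take 1.7 kcal/mol: eight of ten or more of the counted steps lay inside. If nothing is added, this step's barrier at B3LYP/def2-SVP is 6.2 kcal/mol off the one at B3LYP-D3(BJ)/def2-SVP; the class's median added gives a sum of 63.3 kcal/mol, 0.0 kcal/mol away: within the allowance. This step belongs to the 90 steps counted.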